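The thought on seeing these structures goes straight to silicon and its two possible partners: `C[Si:1](C)(C)[CH2:6][C:4](C(=O)C(F)(F)F)=[O:3]>>C[Si:1](C)(C)[O:3][C:4](C(=O)C(F)(F)F)=[CH2:6]`. On the left Si1 carries three methyl groups and the methylene carbon C6, and C6 is joined to C4, which bears the carbonyl oxygen O3 and a trifluoroacetyl group. On the right the same three methyl groups stay on Si1, its remaining bond runs to O3, and C4 is doubly bonded to C6. The trifluoroacetyl group on C4 is drawn alike on both sides, and neither side carries a formal charge. As drawn, from left to right, this step is a 1,3-shift of a silyl group from carbon to oxygen. Si1-O3 forms and Si1-C6 breaks, while C6-C4 rises to a double bond and C4-O3 drops to a single bond.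

The forecaster pictured Si1 held by both C6 and O3 in one arrangement with five neighbours around silicon. The forecaster argued that a silicon-oxygen bond would be considerably stronger than a silicon-carbon bond, and it inferred that the shift would run well downhill. The forecaster thought the tight geometry at silicon and at C4 would still make the passage costly. It expected the trifluoroacetyl group to support enolate-like character at C6 and C4 and to ease the passage somewhat. The forecaster concluded that the barrier should stay somewhat below that of a plain alkyl ketone. For the geometry the forecaster reasoned from ordinary single bonds. Si1-C6 should stretch at the saddle point, and Si1-O3 should remain somewhat longer there than in the product. The forecaster judged both bonds to stand at a like stage of their change, and it concluded that the transition state would be central.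

The calculated structures come next, starting with the bond that breaks. The optimised geometries have Si1-C6 measuring 1.93 Å at the reactant end of the path and Si1-C6 measuring 2.32 Å at the transition state. The forecast of 2.30 Å for Si1-C6 is 0.02 Å shorter than the calculated value and counts as a hit. For the new bond to oxygen the structures give Si1-O3 measuring 1.71 Å at the product end of the path and Si1-O3 measuring 2.08 Å at the transition state. The forecast of 1.95 Å for Si1-O3 is 0.13 Å shorter than the calculated value and counts as a hit.

Distance is one measure of the saddle point, and bonding is another. By bond order is meant the Wiberg bond order in the IAO basis, by charge the IAO charge, at B3LYP-D3(BJ)/def2-SVP. Around silicon the saddle point has Si1-O3 with a bond order of 0.33 at the transition state and Si1-C6 with a bond order of 0.33. Elsewhere in that structure stand C6-C4 with a bond order of 1.40 and C4-O3 with a bond order of 1.38.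

The charges offer a view of the atoms at the ends of the shift. At silicon the calculation places 1.13 e on Si1 at the reactant end of the path and 1.21 e on Si1 at the transition state. The departing carbon has -0.57 e on C6 at the reactant end of the path and -0.49 e on C6 at the transition state. The receiving oxygen shows -0.38 e on O3 at the reactant end of the path and -0.50 e on O3 at the transition state.

Next comes the share of each change reached at the saddle point. Si1-O3 stands at 45% of its change in bond order, and Si1-C6 stands at 58% of its change in bond order. The two forming and breaking bonds have made 51% of their change in bond order on average. The blind forecast that the transition state would be central holds: the saddle point is central.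

The energy remains to be settled. Barriers are counted from the reactant at its lowest located minimum; unless something else is named they are given in free energy (harmonic, 1 atm), in the gas phase, at PBE0-D3(BJ)/def2-SVP//B3LYP-D3(BJ)/def2-SVP. The path has a single stage. The step as a whole comes with a -11.7 kcal/mol reaction energy in free energy (harmonic, 1 atm) between the separate, relaxed molecules of the two sides at PBE0-D3(BJ)/def2-SVP//B3LYP-D3(BJ)/def2-SVP in the gas phase. How high is the climb on the way there? Keeping the structures of the saddle point and of the minima on both sides as B3LYP-D3(BJ)/def2-SVP gave them, the barrier in free energy (harmonic, 1 atm) above the reactant at its lowest located minimum in the gas phase is 36.2 kcal/mol at B3LYP-D3(BJ)/def2-SVP, 35.9 kcal/mol at B3LYP-D3(BJ)/6-31G(d), 34.3 kcal/mol at B3LYP-D3(BJ)/def2-TZVP, 35.9 kcal/mol at M06-2X/6-31G(d) and 35.4 kcal/mol at PBE0-D3(BJ)/def2-SVP. The blind forecast of 28.0 kcal/mol for the barrier in free energy (harmonic, 1 atm) above the reactant at its lowest located minimum at PBE0-D3(BJ)/def2-SVP//B3LYP-D3(BJ)/def2-SVP in the gas phase lies 7.4 kcal/mol under the calculated value.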